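`C[C-:1]([CH:9]=[CH2:4])[N+:3](C)=[CH2:7]>>C[C:1]1=[CH:9][CH2:4][CH2:7][N:3]1C`

`C[Si](C)(C)[C-:1]([CH:9]=[CH2:4])[N+:3](C)=[CH2:7]>>C[Si](C)(C)[C:1]1=[CH:9][CH2:4][CH2:7][N:3]1C`

As drawn, from left to right, either reaction is a 1,5-electrocyclisation of a C-vinyl azomethine ylide.

What stays the same in the methyl member and the trimethylsilyl member: the open-chain skeleton. N3 carries a methyl group, a formal plus charge and a double bond to the methylene end C7. N3 is also bonded to C1, which carries the formal minus charge. C1 is bonded to C9, and C9 is double-bonded to the terminal methylene C4. Reading along the chain gives five atoms: C7, N3, C1, C9, C4. One new bond forms, C7-C4, joining the two ends of that chain. No bond breaks as drawn. C9-C4 drops to a single bond, N3-C7 drops to a single bond, and C1-C9 rises to a double bond. Each product is a neutral five-membered ring with one nitrogen and one carbon-carbon double bond in it. The one group that is changed sits on C1: the methyl member has a methyl group there, the trimethylsilyl member a trimethylsilyl group, bonded through silicon. C1 is no end of the new bond: it stands two bonds from C4 through C9 and two bonds from C7 through N3. In each product the group stays on C1, a ring carbon bonded to N3 and double-bonded to C9.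

No structure is optimised anew for either level: the geometries are those of B3LYP-D3(BJ)/def2-SVP; two barriers that lie 1.0 kcal/mol or less apart count as too close to call; for either member a barrier is the height above the reactant at its lowest located minimum; every barrier below is an electronic energy in the gas phase.

At B3LYP-D3(BJ)/def2-SVP the calculation gives 12.9 kcal/mol for the methyl member and 9.2 kcal/mol for the trimethylsilyl member; between the two lies a gap of 3.7 kcal/mol, the trimethylsilyl member being the lower.

The barriers at B3LYP-D3(BJ)/def2-TZVP are 13.6 kcal/mol for the methyl member and 9.6 kcal/mol for the trimethylsilyl member: the two lie 4.0 kcal/mol apart, and the trimethylsilyl member has the lower barrier.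

Between B3LYP-D3(BJ)/def2-SVP and B3LYP-D3(BJ)/def2-TZVP the two barriers move by +0.7 kcal/mol (the methyl member) and +0.4 kcal/mol (the trimethylsilyl member): the gap (the trimethylsilyl member's barrier less the methyl member's) goes from -3.7 kcal/mol to -4.0 kcal/mol and so moves by 0.3 kcal/mol.

With 123 pairs of 79 reactions of this class counted, the sizes of the moves have these medians: 0.7 kcal/mol for a barrier, 0.2 kcal/mol for a gap; for eight of ten gaps the move is 0.4 kcal/mol or less; counted over the 61 pairs whose gap is called at B3LYP-D3(BJ)/def2-SVP: the same order at B3LYP-D3(BJ)/def2-TZVP in 55, the other order in none, too close to call in 6; the count holds this pair too.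

If a further pair of this class is in question, the gap at B3LYP-D3(BJ)/def2-SVP stands for the gap at B3LYP-D3(BJ)/def2-TZVP, give or take 0.4 kcal/mol in eight cases of ten; a barrier by itself moves by 0.7 kcal/mol in the median, at least twice as far as a gap (0.2 kcal/mol); these numbers leave aside how near either level comes to the truth.

Here the gap moves by 0.3 kcal/mol and so lies within the 0.4 kcal/mol that eight of ten keep; the trimethylsilyl member has the lower barrier at B3LYP-D3(BJ)/def2-SVP and at B3LYP-D3(BJ)/def2-TZVP alike: the order holds.

How often such an estimate holds was counted on some computed cases of the class; for further cases it may hold less often.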